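`C[C:4](=[CH2:3])[C:5](C)=[O:7].C1C[CH:8]=[CH:6]1`

Six atoms make the ring in which the bonds change at the saddle point: C3, C4, C5, O7, C8 and C6. The step as drawn: `C[C:4](=[CH2:3])[C:5](C)=[O:7].C1C[CH:8]=[CH:6]1>>C[C:4]1=[C:5](C)[O:7][C@@H:8]2CC[C@@H:6]2[CH2:3]1`. The step drawn here, read from left to right, is a hetero-Diels-Alder reaction of a heterodiene with an alkene. The heterodiene is `[CH2:3]=[C:4](C)[C:5](C)=[O:7]`, a methyl ketone: C5 carries a methyl group and is double-bonded to O7, and it is joined to C4, which carries a methyl group of its own and is double-bonded to the methylene end C3. The alkene is `[CH:8]1=[CH:6]CC1`, cyclobutene, with C6 and C8 as its two doubly bonded carbons; each bears one hydrogen, and two methylene carbons close its four-membered ring. C3-C6 forms, and O7-C8 forms. C3-C4 drops to a single bond, C5-O7 drops to a single bond, and C6-C8 drops to a single bond. C4-C5 rises to a double bond. The transition state is exo. The product, `C[C:4]1=[C:5](C)[O:7][C@@H:8]2CC[C@@H:6]2[CH2:3]1`, has a new six-membered ring containing O7, fused to the four-membered ring along C6-C8. In it C3 is a methylene carbon bonded to C6, C8 bears O7 and one hydrogen, and C6 and C8 are stereocentres as drawn. The two barriers are taken from the separated molecules; one level serves throughout, B3LYP-D3(BJ)/def2-SVP, for geometries and harmonic frequencies too; free energies are for ideal gases at 1 atm each, 298.15 K; in this class two molecules meet at the saddle point. A free energy of activation holds more than the electronic barrier: the changes in zero-point energy and thermal enthalpy, and the entropy change times minus the temperature. This step has an electronic barrier of 17.2 kcal/mol; in free energy it stands at 31.1 kcal/mol: a correction of +13.9 kcal/mol. +13.3 kcal/mol is the entropy term by itself: where two molecules moved and turned freely, one unit does so at the saddle point, and the rest has become vibration. +14.6 kcal/mol is the median correction over 153 of the class's steps, and +13.8 kcal/mol to +15.5 kcal/mol holds four in five of them; the step told here lies inside that range. On a further step of the class add 14.6 kcal/mol to the electronic barrier and keep a margin of 0.9 kcal/mol: that held in at least four of five counted steps. Checked on this step itself: 31.8 kcal/mol from the rule, 31.1 kcal/mol from the calculation, a distance of 0.7 kcal/mol, inside the margin. This step's electronic barrier is better taken from ωB97M-V/def2-TZVP, which on the same geometries gives 24.3 kcal/mol.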